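Which bonds have to be made and broken in `CCC[C@@:9](C)([CH3:3])[N+:7](=[O:1])[O-:5]>>CCC[C:9](C)=[CH2:3].[N:7](=[O:1])[OH:5]`?

As drawn, from left to right, this step is a five-centre loss of nitrous acid from a nitroalkane.

One bond has to be made, H3-O5, and two have to be broken, H3-C3 and C9-N7. The C3-C9 link stays in place as a bond between the same two carbons and rises to a double bond in the same step.

What stands on the left of the arrow? A single molecule, the nitroalkane `CCC[C:9](C)([CH3:3])[N+:7](=[O:1])[O-:5]`, with no partner beside it. Its C9 carries no hydrogen and bears four groups: a propyl chain, an unlabelled methyl group, the methyl group C3, and the nitro group through N7. The two methyl groups on C9 are alike as drawn. The labels pick out C3 from this pair, and H3 is the name for whichever of the three hydrogens on C3 moves.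

What does the nitro group look like as drawn? N7 bears a formal positive charge and is joined to C9, to O1 by a double bond and to O5 by a single bond. O5 bears the formal negative charge.

How are the reacting atoms linked? H3 is on C3, C3 on C9, C9 on N7 and N7 on O5. These five atoms form a chain, and the new bond H3-O5 joins its two ends.

What is new on the right of the arrow? There are two molecules. The alkene `[CH2:3]=[C:9](C)CCC` has its new double bond between C3 and C9, and C3 is now a methylene end. Nitrous acid `[O:1]=[N:7][OH:5]` has O5 bearing the former H3, and N7 is bonded to no carbon. Neither N7 nor O5 bears a formal charge there. N7-O1 is drawn double and N7-O5 single on both sides of the arrow.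

B3LYP-D3(BJ)/def2-SVP for energies, geometries and harmonic frequencies alike, an ideal gas at 298.15 K and 1 atm; in this class one molecule passes through the saddle point, and barriers count from the reactant at its lowest located minimum. From electronic to Gibbs free energy a barrier adds three changes: zero-point energy, thermal enthalpy, and entropy times minus the temperature. In electronic energy 42.9 kcal/mol, in free energy 37.7 kcal/mol: this reaction's correction comes to -5.2 kcal/mol. By itself the entropy term is -0.5 kcal/mol: on one molecule's way to the saddle point, translation and nearly all rotation stay as they were. Four in five of 37 counted reactions of the class show a correction from -5.7 kcal/mol to -4.7 kcal/mol, median -5.2 kcal/mol; here it lies inside that range. A margin of 0.5 kcal/mol around the electronic barrier less 5.2 kcal/mol took in at least four in five of these reactions: keep it for a further reaction. For this reaction the median correction gives 37.7 kcal/mol, the computed barrier 37.7 kcal/mol: a gap of 0.0 kcal/mol, inside the margin.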